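Bonds to make and break in `C[C:1]#[N+:2][CH2-:5].CO/[CH:3]=[CH:7]/[N+](=O)[O-]>>CO[C@H:3]1[C:1](C)=[N:2][CH2:5][C@@H:7]1[N+](=O)[O-]`: C1-C3 and C5-C7 form, and nothing is drawn as breaking outright, though C3-C7 drops to a single bond.

The step drawn here, read from left to right, is a 1,3-dipolar cycloaddition of a nitrile ylide to an alkene.

Left side first. `[CH2-:5][N+:2]#[C:1]C` is the nitrile ylide, a chain of four heavy atoms: the methyl carbon, C1, N2 and C5. C1 carries the methyl group and is triple-bonded to N2, which bears the formal positive charge. C5 is a methylene end and bears the formal negative charge. The alkene is `CO/[CH:3]=[CH:7]/[N+](=O)[O-]`: C3 carries a methoxy group and one hydrogen, C7 a nitro group and one hydrogen, and these two groups stand trans across the double bond as drawn.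

Right side: `CO[C@H:3]1[C:1](C)=[N:2][CH2:5][C@@H:7]1[N+](=O)[O-]` is a single neutral molecule, a five-membered ring of four carbons and one nitrogen. In the ring the link from C1 to N2 is drawn double, where the ylide has it triple, and N2 and C5 carry no formal charge. C5 stands in the ring as a methylene between N2 and C7. C3 and C7 are now stereocentres, each drawn with a defined configuration.

All energies are electronic energies in the gas phase; each reaction energy is taken between the separate, relaxed molecules of the two sides; one set of geometries, optimised at B3LYP-D3(BJ)/def2-SVP, serves both levels. The reaction energy of this step is -70.3 kcal/mol at M06-2X/def2-TZVP, -74.7 kcal/mol at ωB97M-V/def2-TZVP, a shift of -4.4 kcal/mol. Among the 262 steps counted for this class, the median shift is -3.8 kcal/mol, with eight of ten between -4.3 kcal/mol and -3.4 kcal/mol; this step is among those counted and lies under that span. As to a further step of the class, take 3.8 kcal/mol off the value at M06-2X/def2-TZVP, and the result estimates its reaction energy at ωB97M-V/def2-TZVP; the margin is 0.5 kcal/mol (how far the span above reaches from its median); that margin is on the change of level alone. This step by the rule: -70.3 kcal/mol less 3.8 kcal/mol comes to -74.1 kcal/mol, against -74.7 kcal/mol at ωB97M-V/def2-TZVP; 0.6 kcal/mol apart, outside the margin.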